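We have two bonds to deal with on this board, and here is the step that asks for them: `CC[C:1](=[O:4])[C@@:7]([O-:5])([CH2:8]C)[O:3]C>>CC[C:1]([O-:4])([C:7](=[O:5])[O:3]C)[CH2:8]C`. C8-C1 forms and C7-C8 breaks. Reading the left side, C7 carries O5 with the negative charge, the methoxy oxygen O3 and an ethyl group bound through C8, and it is joined to C1, the carbonyl carbon with O4. On the right side that ethyl group stands on C1, which now carries two ethyl groups, and O4 has the negative charge. C7-O5 rises to a double bond and C1-O4 drops to a single bond.

As drawn, from left to right, this step is a 1,2-shift of a carbon group in the alkoxide adduct of an aliphatic 1,2-diketone, the migration step of the benzilic ester rearrangement.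

Now the questions we put up. How high is the climb from the left structure to the saddle point? When one of us says "the barrier", which number is meant? What becomes of it when we pass from the bare electronic energy to the thermal quantities? What becomes of it when we keep the structures and change the method? And where does the path end?

We agree on our terms: energies are given in electronic energy at ωB97M-V/def2-TZVP//B3LYP-D3(BJ)/ma-def2-SVP (with p functions on hydrogen) in a conductor-like polarizable continuum model of water and a barrier is counted from the reactant at its lowest located minimum, unless something else is named; the geometries were optimised in that medium too.

On those terms, the shift of the ethyl group from C7 to C1 faces a 25.0 kcal/mol barrier above the reactant at its lowest located minimum, in electronic energy at ωB97M-V/def2-TZVP//B3LYP-D3(BJ)/ma-def2-SVP (with p functions on hydrogen) in a conductor-like polarizable continuum model of water.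

Now we walk through the kinds of energy, one at a time. With the zero-point term, we write down a 23.9 kcal/mol barrier above the reactant at its lowest located minimum, in electronic energy with zero-point energy at ωB97M-V/def2-TZVP//B3LYP-D3(BJ)/ma-def2-SVP (with p functions on hydrogen) in a conductor-like polarizable continuum model of water. The enthalpy of activation is the enthalpy of the saddle point minus that of the reactant, the heat taken up at constant pressure in reaching the top. Our next entry is a 23.9 kcal/mol barrier above the reactant at its lowest located minimum, in enthalpy at ωB97M-V/def2-TZVP//B3LYP-D3(BJ)/ma-def2-SVP (with p functions on hydrogen) in a conductor-like polarizable continuum model of water. Free energy comes next, with a 23.9 kcal/mol barrier above the reactant at its lowest located minimum, in free energy (harmonic, 1 atm) at ωB97M-V/def2-TZVP//B3LYP-D3(BJ)/ma-def2-SVP (with p functions on hydrogen) in a conductor-like polarizable continuum model of water. The low modes get their own treatment in a 23.9 kcal/mol barrier above the reactant at its lowest located minimum, in free energy (low modes after Grimme, 1 atm) at ωB97M-V/def2-TZVP//B3LYP-D3(BJ)/ma-def2-SVP (with p functions on hydrogen) in a conductor-like polarizable continuum model of water. A change of standard state brings a 23.9 kcal/mol barrier above the reactant at its lowest located minimum, in free energy (harmonic, 1 M) at ωB97M-V/def2-TZVP//B3LYP-D3(BJ)/ma-def2-SVP (with p functions on hydrogen) in a conductor-like polarizable continuum model of water. With both of those choices in place, we write a 23.9 kcal/mol barrier above the reactant at its lowest located minimum, in free energy (low modes after Grimme, 1 M) at ωB97M-V/def2-TZVP//B3LYP-D3(BJ)/ma-def2-SVP (with p functions on hydrogen) in a conductor-like polarizable continuum model of water.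

We go back to the electronic energy, hold the geometries and swap the method. Level after level on the same structures (the saddle point and the minima on both sides, from B3LYP-D3(BJ)/ma-def2-SVP (with p functions on hydrogen)), the barrier in electronic energy above the reactant at its lowest located minimum in a conductor-like polarizable continuum model of water reads 21.1 kcal/mol at B3LYP-D3(BJ)/ma-def2-SVP (with p functions on hydrogen), 19.9 kcal/mol at B3LYP-D3(BJ)/def2-TZVP, 23.8 kcal/mol at ωB97X-D/def2-TZVP and 25.0 kcal/mol at ωB97M-V/def2-TZVP.

We turn to the end of the path. The path ends on a reaction energy that comes to -7.0 kcal/mol between the minima at the two ends of the path, in electronic energy at B3LYP-D3(BJ)/ma-def2-SVP (with p functions on hydrogen) in a conductor-like polarizable continuum model of water. The step also shows a reaction energy that comes to -7.0 kcal/mol between the minima at the two ends of the path, in electronic energy at ωB97M-V/def2-TZVP//B3LYP-D3(BJ)/ma-def2-SVP (with p functions on hydrogen) in a conductor-like polarizable continuum model of water.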